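`C[C@@H]1[CH2:2][C@@H:10]1[O:9][CH2:5][CH3:6]>>C[C@H]([CH2:2][CH2:6][CH3:5])[CH:10]=[O:9]` is the first reaction, and `[n:13]1[cH:11][cH:14][n:16][cH:8][cH:7]1>>[N:13]1=[CH:11][C@@H:14]2[N:16]=[CH:8][C@H:7]12` is the second reaction. I take them one at a time, left side of the arrow, then right side.

I begin with the first reaction. What goes in is `[CH3:6][CH2:5][O:9][C@H:10]1[CH2:2][C@H]1C`. I read an ether. One oxygen, O9, joins two carbon groups. On one side sits an ethyl group, with C5 bound to O9 and C6 at the methyl end. On the other side sits a cyclopropane ring. C10 carries the oxygen, C2 is the ring's methylene, and the third ring carbon carries a methyl group. That ring has three atoms. The molecule holds twelve hydrogens, and I mark one of them: H6, on C6.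

Now the right side: `[CH3:5][CH2:6][CH2:2][C@@H](C)[CH:10]=[O:9]`. I read an aldehyde. C10 now stands at the end of a chain and holds O9 by a double bond. The carbon with the methyl branch is bonded to C10 and to C2. C2 is bonded to C6, and C6 is bonded to C5. That gives five carbons in a row, one methyl branch and no ring. The atoms are the same on both sides of the arrow: seven heavy atoms and twelve hydrogens.

Next I walk through the bonds. C10-C2 breaks, and the ring of three opens. C5-O9 breaks, and the ethyl group leaves the oxygen. C6-C2 forms, and the ethyl group lands on the old ring methylene through the carbon that was its methyl end. C6-H6 breaks and C5-H6 forms, so H6 crosses from one ethyl carbon to its neighbour. O9-C10 rises to a double bond. I count two bonds formed and three broken, and one change of order besides.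

The ethyl group comes out turned end for end. C5 began bound to oxygen and finishes as a terminal methyl. C6 began as a terminal methyl and finishes as a methylene inside the chain. The two ethyl carbons stay bonded to each other throughout. At the transition state the reacting atoms form a ring of six atoms. I commit to that account of the ether and turn to the calculation.

The level is ωB97M-V/def2-TZVP on geometries from B3LYP-D3(BJ)/def2-SVP in the gas phase throughout; each barrier is counted from the minimum at the reactant end of the path. Zero-point and thermal terms come from a frequency calculation at B3LYP-D3(BJ)/def2-SVP, at 298.15 K. From electronic energy to free energy, the first reaction's barrier in kcal/mol reads 95.7 (electronic energy), 90.5 (zero-point energy added), 90.6 (enthalpy), 90.9 (free energy, harmonic, 1 atm), 90.6 (free energy, low modes after Grimme, 1 M).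

Now the second reaction. What goes in is `[cH:14]1[cH:11][n:13][cH:7][cH:8][n:16]1`, pyrazine. It is a ring of six atoms with two nitrogens, N13 and N16, facing each other across it. Four carbons fill the other places: C11 and C14 on one edge, C8 and C7 on the other. Each carbon bears one hydrogen, and the ring has no other substituents.

What comes out is `[CH:11]1=[N:13][C@H:7]2[CH:8]=[N:16][C@@H:14]12`. I read two rings of four atoms that share one edge. One ring is N13, C11, C14 and C7. The other is C14, N16, C8 and C7. The shared edge is the new bond. C14-C7 forms across the old ring, between two carbons that stood opposite each other. It is the one bond that forms, and nothing breaks. All the other changes are changes of order. C14-C11, C14-N16, N13-C7 and C7-C8 each drop to a single bond. C11-N13 and C8-N16 each rise to a double bond. Each nitrogen ends with one double bond to a carbon, and the two double bonds sit in separate rings. C14 and C7 end with three ring neighbours each and one hydrogen. All four hydrogens stay on their carbons.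

The second reaction's barrier in kcal/mol: electronic energy 95.6; with zero-point energy 92.4; enthalpy 92.5; free energy (harmonic, 1 atm) 91.7; free energy (low modes after Grimme, 1 M) 91.7.

I put the two drawings side by side. Each arrow turns one molecule into an isomer of itself. Each left side holds one ring. The right sides part ways: the ether's ring is gone and an open chain stands there, while pyrazine's one ring has become two. The ether carries one oxygen, and pyrazine carries two nitrogens. The ether has seven heavy atoms, and pyrazine has six. The ether ends with a new carbon-oxygen double bond at the chain end, and pyrazine ends with two carbon-nitrogen double bonds. In the ether I counted two bonds formed and three broken. In pyrazine I counted one formed and none broken. One molecule stands left of each arrow, and one stands right of it.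

Moving the standard state from 1 atm to 1 M leaves both free-energy barriers as they are: in each reaction one species goes in and one saddle point comes out. The low modes' treatment after Grimme moves the first reaction's barrier by about -0.2 and the second's by about 0.0 kcal/mol in the last step, apart from the standard state.

Hydrogens next, read off the drawings. In the ether, H6 crosses between C6 and C5. Pyrazine keeps its four hydrogens where they stand. Side by side, one or more of the bonds that form or break in the first reaction end at a hydrogen atom, in the second reaction none does; both start from one molecule and end as one; the two are paired because their electronic barriers lie within 5.0 kcal/mol, their heavy atoms within three, they share no molecule and are not of one class. In electronic energy the two barriers lie within 1.0 kcal/mol of each other; in free energy (low modes after Grimme, 1 M) the second reaction's is the higher by 1.1 kcal/mol. Step by step, the first reaction's barrier less the second's changes by -2.0 with zero-point energy, by 0.0 on the way to enthalpy, by +1.1 on the way to free energy and by -0.3 kcal/mol in the last step: together -1.2 kcal/mol, from +0.1 kcal/mol in electronic energy to -1.1 kcal/mol in free energy (low modes after Grimme, 1 M); a plus raises the first reaction's barrier against the second's. The largest of the four parts is that of zero-point energy; in 74 of every 100 pairs of this kind (a hydrogen at the changing bonds in one reaction alone; both from one molecule to one) drawn as this one is, computed alike, in which one step leads at all, the same step leads; what zero-point energy gives, the step to free energy takes back in part. Zero-point energy shifts the first reaction's barrier by -5.2 and the second reaction's by -3.2 kcal/mol; 2.0 kcal/mol lies between the two steps, and the lower one is the first reaction's.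

The bond C6-H6 sits at the methyl end of the ethyl group of the ether, on the carbon next to C5. Counted reaction by reaction, the first reaction has twelve modes above 2,500 cm-1 in the reactant and eleven at the saddle point; the second has four and four; in both the first count equals the number of bonds to hydrogen atoms; the first reaction has one such mode fewer at its saddle point and one bond to hydrogen that breaks, C6-H6; the second reaction has none fewer and none that breaks. Split into hydrogen stretches and everything else, the first reaction's zero-point step has -3.7 from the modes above 2,500 cm-1 and -1.5 kcal/mol from all other modes together, the second's 0.0 and -3.2 kcal/mol: the part of the modes above 2,500 cm-1 is the lower in the first reaction, by 3.7 kcal/mol. In my pair, the ether moves a hydrogen and pyrazine leaves all four in place, and the zero-point step is the lower where a hydrogen is among the atoms whose bonds form or break, as in 79 of 100 pairs of this kind; here every pair of the kind is counted, whichever step leads, and only the two zero-point steps are compared. The modes above 2,500 cm-1 are the stretches of the bonds to hydrogen; in the first reaction the hydrogen whose bond breaks has no such stretch at the saddle point, and that stretch's zero-point energy comes off the barrier; all other modes together take back 1.7 kcal/mol of the 3.7 kcal/mol that the modes above 2,500 cm-1 put between the two zero-point steps.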